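The bonds that have to be made and broken are named by the atom labels of the reaction as drawn: `O=[C:2]=[CH:7]C(F)(F)F.C1CO[CH:6]=[CH:8]C1>>O=[C:2]1[C@H:7](C(F)(F)F)[C@@H:6]2OCCC[C@H:8]12`. As drawn, from left to right, this step is a [2+2] cycloaddition of a ketene with an alkene to a cyclobutanone.

Two bonds form between the molecules: C7-C6 and C2-C8. The double bond C7-C2 of the ketene drops to a single bond, and the double bond C8-C6 of the alkene drops to a single bond. No atom leaves, and the product holds every atom of both molecules.

In the ketene `O=[C:2]=[CH:7]C(F)(F)F`, C2 is the central carbon of two adjacent double bonds, and the trifluoromethyl group stands on C7, which also bears one hydrogen. The alkene `[CH:8]1=[CH:6]OCCC1` is a six-membered ring with one oxygen atom, and that oxygen is attached to C6, one end of the double bond. The other end, C8, bears a ring methylene group.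

The new bond from C7 therefore goes to the oxygen-bearing carbon C6, and the new bond from C2 goes to C8. The product `O=[C:2]1[C@H:8]2CCCO[C@H:6]2[C@H:7]1C(F)(F)F` has a four-membered ring of C2, C7, C6 and C8, with C2 as its carbonyl carbon, and this ring shares C6 and C8 with the six-membered ring. C7, C6 and C8 are drawn as stereocentres, each with one hydrogen.

In this class two molecules become one; geometries, harmonic frequencies and energies are all computed at B3LYP-D3(BJ)/def2-SVP in the gas phase; each reaction energy is the difference between the separate, relaxed molecules of the two sides: what the product side has, less what the reactant side has. For this step the calculation gives a reaction energy of -24.6 kcal/mol in electronic energy and of -21.0 kcal/mol with zero-point energy: its correction is +3.6 kcal/mol. Every vibration keeps some energy even at absolute zero, its zero-point energy; where two molecules join, part of their translation and rotation turns into new vibrations, which add to the product side's zero-point energy. Across all classes, over 22,029 computed steps in which two molecules become one (none larger than 28 non-hydrogen atoms), the correction has a median of +4.5 kcal/mol, and four in five lie between +3.4 kcal/mol and +5.6 kcal/mol; so a step of no known class is estimated by its electronic reaction energy plus 4.5 kcal/mol, with 1.1 kcal/mol as the margin. That margin comes from the classes counted, most of them cycloadditions, and holds less often outside them. Among 85 counted steps of this class the median correction is +4.1 kcal/mol; +3.5 kcal/mol to +5.0 kcal/mol holds four in five; this step's own correction lies inside that range. The reaction energy with zero-point energy of a further step of this class is estimated by its electronic reaction energy plus 4.1 kcal/mol, the margin being 0.9 kcal/mol (how far that range reaches from its median); the two margins come from how far the corrections scatter; the error of the level itself is in neither. On this step the coarser rule gives -20.1 kcal/mol against -21.0 kcal/mol computed: 0.9 kcal/mol apart, inside the coarser rule's margin of 1.1 kcal/mol. The class's rule on this step: -24.6 kcal/mol plus 4.1 kcal/mol gives -20.5 kcal/mol, 0.5 kcal/mol from the computed -21.0 kcal/mol, inside the class's margin of 0.9 kcal/mol; on this step the class's rule is the closer of the two.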